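Student: For the step `O=[N+]([O-])c1cccc([C:8]([S:2][CH2:7][CH:9]=[CH2:4])=[CH2:6])c1>>O=[N+]([O-])c1cccc([C:8](=[S:2])[CH2:6][CH2:4][CH:9]=[CH2:7])c1`, how high is the barrier, how long are the two changing bonds at the transition state, and where along the path does that point sit?

Tutor: On seeing the two structures, the forecaster thought that the allyl fragment would move from sulfur to the terminal vinyl carbon in one concerted shift. The step drawn here, read from left to right, is a Claisen-type [3,3]-sigmatropic rearrangement of an allyl vinyl or allyl aryl ether, sulfide or amine.

Let us read the drawing slowly, atom by atom. In the reactant, S2 is bonded to C8 and to C7. C8 carries the nitrophenyl ring and is double-bonded to C6. C7 is joined to C9, and C9 is double-bonded to C4. Going over to the product, C6-C4 forms and S2-C7 breaks. C8-S2 rises to a double bond, and so does C7-C9, while C6-C8 and C9-C4 each drop to a single bond. The atoms S2, C8, C6, C4, C9 and C7 are the reacting atoms, and they form a ring of six. At the saddle point these six lie roughly as in the boat form of cyclohexane, not as in its chair form.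

Now the reasoning that came from those structures. The forecaster reasoned that the boat would suffer from eclipsing and from a flagpole-type interaction across the ring, and that it would therefore sit above the chair. The forecaster expected the thiocarbonyl forming at C8 to gain from conjugation with the electron-poor nitrophenyl ring, and it expected this to pull the barrier down against a plain allyl vinyl sulfide. The forecaster argued that sulfur with its long bonds should give a rather dissociative transition state, and that S2-C7 should be clearly longer than C6-C4 there. The forecaster reasoned that a moderately exothermic step and a ring spreading its bond changes evenly should put the transition state roughly midway. The forecaster concluded with one figure for the barrier and one length for each of the two bonds.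

Now we can turn to the calculation, and one convention comes ahead of any energy: unless the sentence names something else, read every energy as electronic energy at ωB97M-V/def2-TZVP on geometries from B3LYP-D3(BJ)/def2-SVP in the gas phase and every barrier as measured from the reactant at its lowest located minimum. Take the two ends of the path, for which the calculation assigns the step a reaction energy of -2.2 kcal/mol between the reactant and the product, each at its lowest located minimum, in electronic energy at ωB97M-V/def2-TZVP//B3LYP-D3(BJ)/def2-SVP in the gas phase. The path has a single stage, and the saddle point on it carries a single imaginary frequency of 377i cm-1. To get there, the reactant faces a barrier that comes to 31.7 kcal/mol above the reactant at its lowest located minimum, in electronic energy at ωB97M-V/def2-TZVP//B3LYP-D3(BJ)/def2-SVP in the gas phase. The blind forecast of 30.0 kcal/mol for the barrier in electronic energy above the reactant at its lowest located minimum at ωB97M-V/def2-TZVP//B3LYP-D3(BJ)/def2-SVP in the gas phase came out 1.7 kcal/mol too low, which counts as a hit.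

Next, the geometry of that saddle point. Turning to the new bond, the path has C6-C4 measuring 1.55 Å at the product end of the path and C6-C4 measuring 2.22 Å at the transition state. The forecast of 2.25 Å for C6-C4 came out 0.03 Å too long, which counts as a hit. On the sulfur side, the optimised structures show S2-C7 measuring 1.85 Å at the reactant end of the path and S2-C7 measuring 2.42 Å at the transition state. The forecast of 2.45 Å for S2-C7 came out 0.03 Å too long, which counts as a hit.

Lengths are one ruler, and electron counting is another. For this next question, note that bond orders are Wiberg bond orders in the IAO basis and charges are IAO charges, at B3LYP-D3(BJ)/def2-SVP. The saddle point has a C6-C4 bond order of 0.38 at the transition state and an S2-C7 bond order of 0.42. Beside these two stand a C8-S2 bond order of 1.35 and a C7-C9 bond order of 1.47. The remaining pair has a C6-C8 bond order of 1.47 and a C9-C4 bond order of 1.47. Sulfur itself appears as S2 with a charge of 0.10 e at the reactant end of the path and S2 with a charge of -0.06 e at the transition state.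

The motion across the saddle point comes next. C6-C4 makes up 73% of the stretching of the two forming and breaking bonds in the imaginary mode, and S2-C7 makes up 27% of the stretching of the two forming and breaking bonds in the imaginary mode.

That leaves the place of the saddle point on the path. C6-C4 stands at 39% of its change in bond order at the transition state, and S2-C7 stands at 57% of its change in bond order. The two forming and breaking bonds have made 48% of their change in bond order on average. The blind forecast that the transition state would be central holds: the saddle point is central.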